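A: Start from the drawing, `OCc1c[c:1]([O:5][CH2:3][CH:6]=[CH2:7])[cH:2][cH:4][cH:11]1`. The ring carbon C1 carries the ether oxygen O5, and O5 is joined to the methylene carbon C3. C3 is joined to C6, and C6 is drawn with a double bond to the terminal methylene C7.

B: And on the ring?

A: C2 is the neighbour of C1 and bears only hydrogen, as do C4 and C11 further round. The hydroxymethyl group sits on a ring carbon that carries no label.

B: What must happen to reach `OCC1=C[C:1](=[O:5])[C@@H:2]([CH2:7][CH:6]=[CH2:3])[CH:4]=[CH:11]1`?

A: C2-C7 forms and O5-C3 breaks. C1-O5 rises to a double bond, and C3-C6 rises to a double bond. C6-C7 drops to a single bond. In the transition state six labelled atoms make up a ring, namely O5, C1, C2, C7, C6 and C3, and its shape is boat.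

B: What would one say from the structures alone?

A: The forecaster reasoned that the boat shape suffers from eclipsing and poorer overlap, so that the barrier should sit above that of a chair. It thought that the hydroxymethyl group scarcely touches the reacting atoms and should not shift the barrier much. The forecaster argued that giving up the ring's cyclic conjugation makes the step costly, so the transition state was expected to be late.

B: And the sequence of the two bonds?

A: The forecaster pictured the carbon-oxygen bond as changing earlier, because the oxygen lone pair was mistakenly thought to steady a cation-like allyl piece; in fact the oxygen is leaving that piece, and its lone pair is conjugated with the arene. It reasoned that the arene resists the new carbon-carbon bond. The whole event was expected to pass in one stage through a single transition state.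

B: Then walk the path. Conventions, please.

A: On energies, unless something else is named, an energy here is an electronic energy at B3LYP-D3(BJ)/def2-SVP in the gas phase, and a barrier is counted from the minimum at the reactant end of the path. On the bonds, by bond order is meant the Wiberg bond order in the IAO basis.

B: Where do the two termini C2 and C7 stand at the reactant end of the stretch?

A: In the calculation, at 1% of the stretch of the path in which the bonds change the electronic energy at B3LYP-D3(BJ)/def2-SVP in the gas phase is 15.5 kcal/mol above the minimum at the reactant end of the path, with C2-C7 at 2.70 Å (bond order 0.03), O5-C3 at 1.51 Å (0.87).

B: Next, look past the top, at the gap between O5 and C3 and at the contact of C2 with C7.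

A: There, at 76% of that stretch the energy is 33.5 kcal/mol, with C2-C7 at 2.00 Å (bond order 0.63), O5-C3 at 2.39 Å (0.09).

B: Where is the top itself?

A: As computed, the transition state lies at 54% of the stretch of the path in which the bonds change. Regarding its position: the blind forecast that the transition state would be late does not hold: judged by how far the bond changes have come, the transition state is central.

B: Which of the two bonds moves sooner?

A: The forecast that O5-C3 would change before C2-C7 along the path holds: along the path C2-C7 lags behind O5-C3.

B: Is there any pause between them?

A: On the course of the path, the forecast that the path would run in one stage holds: along the path the bonds change in one stage.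

B: How high is the climb?

A: The path's own top corresponds to a 37.5 kcal/mol barrier in electronic energy above the minimum at the reactant end of the path at B3LYP-D3(BJ)/def2-SVP in the gas phase. On the same geometries the second method yields a 44.3 kcal/mol barrier in electronic energy above the minimum at the reactant end of the path at ωB97M-V/def2-TZVP//B3LYP-D3(BJ)/def2-SVP in the gas phase.

B: And the number put forward beforehand?

A: For the height, the blind forecast of 38.0 kcal/mol for the barrier in electronic energy above the minimum at the reactant end of the path at B3LYP-D3(BJ)/def2-SVP in the gas phase was 0.5 kcal/mol too high, which counts as a hit.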